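In `C/[N:8]=[N+:5](\C)[N-:7]C(=O)C(F)(F)F.FC(F)[C:1]#[CH:6]>>C[N:8]1[N:5](C)[N:7](C(=O)C(F)(F)F)[CH:6]=[C:1]1C(F)F`, which bonds have to be made and broken, and what stands at the atoms that carry them?

As drawn, from left to right, this step is a 1,3-dipolar cycloaddition of an azimine to an alkyne.

Two bonds form, N8-C1 and N7-C6, and none is drawn as breaking outright. N8-N5 drops to a single bond, and C1-C6 drops to a double bond.

Now let us see what those labels stand for. The azimine is an open chain of three nitrogen atoms. N8, at one end, bears a methyl group and has its double bond to N5. N5, in the middle, bears another methyl group and the formal positive charge. N7, at the other end, bears the formal negative charge and a trifluoroacetyl group, attached through its carbonyl carbon.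

The alkyne is a short chain with its triple bond at the terminus. C6 is the terminal carbon and bears a hydrogen, and C1 bears a difluoromethyl group. The new bonds therefore join the methyl-bearing end of the nitrogen chain to the carbon with the difluoromethyl group, and the trifluoroacetyl-bearing end to the carbon with the hydrogen.

The product as drawn is a ring of five atoms, running N8, N5, N7, C6, C1. Each of its three nitrogen atoms has three single bonds and no formal charge.

One level serves throughout, B3LYP-D3(BJ)/def2-SVP, and the energies are electronic; each barrier stands above the separated molecules; no structure was relaxed in a solvent model: each such model acts on the gas-phase geometries as they are.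

For this step a barrier of 2.7 kcal/mol in the gas phase stands beside one of 9.0 kcal/mol in a conductor-like polarizable continuum model of acetonitrile, a shift of +6.3 kcal/mol with the change of medium.

With 406 steps of this class counted, the shift of the barrier has +3.6 kcal/mol as its median and +1.4 kcal/mol to +5.9 kcal/mol as the span of eight in ten; this step, itself counted, lies above that span.

With a further step of the class in view, the estimate of the barrier in the conductor-like model of acetonitrile is the value in the gas phase plus 3.6 kcal/mol, in most cases within 2.3 kcal/mol (so far does the span reach from its median); no error of a continuum model is in that margin, only the spread of the shift; the margin of this class is larger than half of its median shift (2.3 kcal/mol against 3.6 kcal/mol): in eight of ten counted steps the barrier shifts the same way, by +1.4 kcal/mol at one end and +5.9 kcal/mol at the other.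

With this step's own numbers the rule reads 2.7 kcal/mol plus 3.6 kcal/mol, or 6.3 kcal/mol; computed in the conductor-like model of acetonitrile, the barrier is 9.0 kcal/mol; the two lie 2.7 kcal/mol apart, outside the margin; without the 3.6 kcal/mol of the rule the gap is 6.3 kcal/mol.

How often such an estimate holds was counted on some computed cases of the class; for further cases it may hold less often.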